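At the reactant end of the path stand the two molecules on the left of this scheme, with the product on its right: `[N-:3]=[N+:6]=[O:9].CCC/[CH:4]=[CH:5]/C>>CCC[C@@H:4]1[O:9][N:6]=[N:3][C@H:5]1C`. As drawn, from left to right, this step is a 1,3-dipolar cycloaddition of nitrous oxide to an alkene.

Start with nitrous oxide. It is a chain of three atoms, N3, N6 and O9, with N6 in the middle. As drawn, N3 carries a negative formal charge and N6 a positive one, and N6 is double-bonded to both neighbours. The alkene holds its double bond between C4 and C5. C4 carries the propyl chain and C5 the methyl group.

Now read the labels across the arrow. Two bonds form: O9-C4 and N3-C5. In the product O9 is joined to C4 and N3 to C5, so a ring closes, and that ring has five atoms: C4, O9, N6, N3 and C5. O9-N6 drops to a single bond, and so does C4-C5. The product as drawn carries no formal charges.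

To follow these bonds along the path, two conventions are needed. For the energies, unless something else is named, barriers are counted from the complex of the two partners and given in electronic energy, in the gas phase, at B3LYP-D3(BJ)/def2-SVP. For the bonds, the bond orders are of Wiberg's kind, in the IAO basis.

Where does the transition state lie? The transition state comes at 44% of the stretch of the path in which the bonds change. The atoms to watch there are O9, C4, N3 and C5, the ends of the two new bonds: 44% into the stretch of the path in which the bonds change, the electronic energy at B3LYP-D3(BJ)/def2-SVP in the gas phase stands at 26.7 kcal/mol above the complex of the two partners; O9-C4 is 2.11 Å long (bond order 0.32), N3-C5 is 2.02 Å long (0.43).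

How high is the barrier at this saddle point? The calculation finds a 26.7 kcal/mol barrier in electronic energy above the complex of the two partners at B3LYP-D3(BJ)/def2-SVP in the gas phase. Beside it stands a 30.9 kcal/mol barrier in electronic energy above the complex of the two partners at ωB97M-V/def2-TZVP//B3LYP-D3(BJ)/def2-SVP in the gas phase.

How far have the two forming bonds come at the transition state? Early or late is judged here by the bond orders: on average the two forming bonds have come 39% of their way at the transition state (early under 40%, late over 60%), which makes it early; the place on the way, in per cent of the stretch, is a second measure. The path has a single stage.

On the product side of the transition state, O9-C4 and N3-C5 are again the bonds to look at: 75% into the stretch of the path in which the bonds change, the electronic energy at B3LYP-D3(BJ)/def2-SVP in the gas phase stands at 15.3 kcal/mol above the complex of the two partners; O9-C4 is 1.83 Å long (bond order 0.65), N3-C5 is 1.70 Å long (0.80). At 75% of that stretch the path is not yet at its end: the energy there lies 21.0 kcal/mol above the minimum at the product end of the path. For the step as drawn, the computed result is a -5.7 kcal/mol reaction energy in electronic energy between the minima at the two ends of the path at B3LYP-D3(BJ)/def2-SVP in the gas phase.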